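Bonds to make and break in `N#[C:4][CH:2](O)[C-:6]=[NH2+:7]>>N#[C:4]/[C:6]([NH2:7])=[CH:2]/O`: C6-C4 has to form, C2-C4 has to break. In this step, as in every member of its class, a carbon-carbon bond forms, a carbon-carbon bond breaks, a carbon-carbon single bond becomes a double bond and a carbon-nitrogen double bond becomes a single bond; the members are steps that start from one molecule, all from a public data set and recomputed here. In the steps of one class the same bonds change and the same ones share an atom; the members have at most 10 non-hydrogen atoms.

The reactant is an open chain with no ring anywhere: the nitrogen of the cyano group, then C4, C2, C6 and N7 in a row. C2 is a saturated carbon carrying four things: the cyano group through C4, a hydroxyl group, one hydrogen and C6. C6 has two neighbours, C2 and N7, and is drawn with a formal negative charge. N7 has its double bond to C6, two hydrogens and a formal positive charge. What travels is the cyano group, from C2 to the neighbouring C6, attached through C4 on both sides. C6-N7 drops to a single bond and C6-C2 rises to a double bond. At the saddle point, three of the four labelled atoms form a ring and N7 lies outside it. New in the product are the C6-C4 bond and the C6-C2 double bond: C6 now bears the cyano group and an amino group, C2 a hydrogen and the hydroxyl group, and the formal charges are gone. As drawn, the cyano and hydroxyl groups lie on opposite sides of the new double bond.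

Counted from the minimum at the reactant end of the path: electronic energies, gas phase, geometries from B3LYP-D3(BJ)/def2-SVP throughout. At B3LYP-D3(BJ)/def2-SVP this step's barrier is 22.6 kcal/mol, at ωB97M-V/def2-TZVP 27.6 kcal/mol: a move by +5.0 kcal/mol. Among the 137 steps of its class computed alike the median move is +3.5 kcal/mol; between +1.8 kcal/mol and +5.4 kcal/mol lie eight of ten: this step lies inside that span. The barrier at ωB97M-V/def2-TZVP of a next step computed alike is estimated by its barrier at B3LYP-D3(BJ)/def2-SVP with the class's median added, give or take 1.9 kcal/mol: eight of ten or more of the counted steps lay inside. This step's own barriers, 22.6 kcal/mol at B3LYP-D3(BJ)/def2-SVP and 27.6 kcal/mol at ωB97M-V/def2-TZVP, differ by 5.0 kcal/mol; once the median is added the distance is 1.5 kcal/mol (the sum: 26.1 kcal/mol): within the allowance. This step is one of the 137 steps counted.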